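`C[C@H:3]1[CH2:9][C:8](c2ccoc2)=[N:4]1>>C/[CH:3]=[N:4]/[C:8](c1ccoc1)=[CH2:9]`

`C[C@@H:3]1[CH2:9][C:8](CC#N)=[N:4]1>>C/[CH:3]=[N:4]/[C:8](CC#N)=[CH2:9]`

The two reactions shown share their class: either one, taken from left to right as drawn, is a four-electron ring opening of a 1-azetine.

The single change between the two reactions is the group on C8: a furan ring in the 3-furyl member, a cyanomethyl group in the cyanomethyl member. On the left-hand side of each reaction stands a four-membered ring built from C3, C9, C8 and N4, with a methyl group on C3, a methylene at C9 and a double bond between C8 and N4. On the right-hand side stands an open chain in which N4 links C3 and C8, and C9 is a terminal methylene. In both members, the C9-C3 bond breaks. N4-C3 rises to a double bond. C9-C8 rises to a double bond. C8-N4 drops to a single bond. The varied group stands on C8 on both sides, directly on an atom whose bonds change. In the 3-furyl member, a carbon of the furan ring is bonded to C8. In the cyanomethyl member, a methylene carbon is bonded to C8 and carries the cyano group, which stands one atom removed from C8.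

Structures are not part of the comparison: reactants and products are those optimised at B3LYP-D3(BJ)/def2-SVP for both levels; which member has the lower, that is the more negative, reaction energy is said only for differences above 1.0 kcal/mol; the reaction energies compared are electronic ones, for the gas phase; both reaction energies are defined alike: the difference between the reactant and the product, each at its lowest located minimum, with the left-hand side subtracted.

The 3-furyl member has a reaction energy of -3.5 kcal/mol at M06-2X/def2-TZVP, the cyanomethyl member one of -5.5 kcal/mol: the cyanomethyl member is lower in reaction energy by 2.0 kcal/mol.

The reaction energies at ωB97M-V/def2-TZVP are -1.7 kcal/mol (the 3-furyl member) and -3.7 kcal/mol (the cyanomethyl member); the two differ by 2.0 kcal/mol, with the cyanomethyl member the lower.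

The difference, the cyanomethyl member's reaction energy less the 3-furyl member's, is what a formal exchange would cost or give: the cyanomethyl member's reaction forwards together with the 3-furyl member's backwards.

Putting ωB97M-V/def2-TZVP in place of M06-2X/def2-TZVP shifts the 3-furyl member's reaction energy by +1.8 kcal/mol and the cyanomethyl member's by +1.8 kcal/mol: the difference stays at -2.0 kcal/mol, the same to the tenth.

Within the class (399 counted pairs from 336 reactions), the median shift of a reaction energy is 2.1 kcal/mol in size, the median change of a difference 0.2 kcal/mol; eight in ten differences change by 0.6 kcal/mol or less; a lower member can be named at M06-2X/def2-TZVP in 296 pairs: at ωB97M-V/def2-TZVP the same member is lower in 273, the other in none, and the call is too close in 23; this pair was itself counted.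

In the case of one more pair from this class, the difference at M06-2X/def2-TZVP is kept as the estimate at ωB97M-V/def2-TZVP, with 0.6 kcal/mol either way covering eight cases out of ten; in 273 of the 296 ranked pairs the lower member stays the same; single reaction energies are shifted at least twice as much, 2.1 kcal/mol against 0.2 kcal/mol in the median; the accuracy of either level is not what these counts test.

In this pair the difference is the same to the tenth at both settings, within the rule's 0.6 kcal/mol; the ranking is the same both times: the cyanomethyl member lies lower at M06-2X/def2-TZVP and at ωB97M-V/def2-TZVP.

How often such an estimate holds was counted on some computed cases of the class; for further cases it may hold less often.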